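`O=c1o[cH:4][cH:8][cH:1][cH:5]1.FC(F)(F)c1cccc([CH:3]=[CH2:2])c1`

Which bonds have to be made and which have to give way when C5 meets C3 and C4 meets C2? Here is the reaction as drawn: `O=c1o[cH:4][cH:8][cH:1][cH:5]1.FC(F)(F)c1cccc([CH:3]=[CH2:2])c1>>O=C1O[C@@H:4]2[CH:8]=[CH:1][C@H:5]1[C@@H:3](c1cccc(C(F)(F)F)c1)[CH2:2]2`.

As drawn, from left to right, this step is a Diels-Alder reaction of a 2-pyrone with an alkene.

Take the left side, and you find two molecules. The pyrone is a six-membered ring of five carbons and one oxygen, with a carbonyl group on the carbon between the ring oxygen and C5. C4 carries the ring oxygen, C5 carries the carbonyl carbon, and each of them has one hydrogen. What does the partner bring? It brings an alkene: C2 is a methylene end, and C3 carries a benzene ring with a trifluoromethyl group in the meta position.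

Now the new bonds. Two bonds form: C5-C3 joins the carbon beside the carbonyl group to the alkene carbon that bears the benzene ring, and C4-C2 joins the carbon beside the ring oxygen to the methylene end. What gives way? Drawn with alternating bonds, the pyrone has double bonds at C8-C4 and C5-C1, and each drops to a single bond. C3-C2 drops to a single bond too, while C1-C8 rises to a double bond.

What do you have on the right? You have one bicyclic molecule with C4 and C5 as its bridgeheads, joined by three bridges of two atoms each: the ester unit, C8 with C1, and C2 with C3. Count round C4, C2, C3, C5, C1 and C8, and you have a new six-membered carbon ring. C4, C5 and C3 are drawn as stereocentres.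

Both reaction energies are taken between the separate, relaxed molecules of the two sides, the reactant side's energy being taken off the product side's; throughout this class two molecules become one; geometries, harmonic frequencies and energies are all computed at B3LYP-D3(BJ)/def2-SVP in the gas phase; free energies are for ideal gases at 298.15 K, each species at 1 atm. This step's reaction energy: -23.5 kcal/mol in electronic energy, -4.7 kcal/mol in free energy; the correction is +18.8 kcal/mol. Two molecules end as one, so free motion has turned into vibration: the entropy term alone comes to +15.3 kcal/mol; beside the entropy term stands +3.5 kcal/mol of zero-point energy and thermal enthalpy. For the 22,021 computed steps of whatever class in which two molecules become one, the largest with 28 non-hydrogen atoms, +18.1 kcal/mol is the median correction, and from +16.1 kcal/mol to +19.7 kcal/mol lie four in five; for a step whose class is not counted, that gives: electronic reaction energy plus 18.1 kcal/mol, margin 2.0 kcal/mol. That count is mostly of cycloadditions, though, and a whole class of any kind can lie outside its margin, often at about 15 kcal/mol. +18.8 kcal/mol is the median correction of 317 counted steps of this one class; four in five of them lie from +18.1 kcal/mol to +19.5 kcal/mol; this step lies inside that range. To estimate the reaction energy in free energy of a further step of this class, add 18.8 kcal/mol to its electronic reaction energy and allow 0.7 kcal/mol, as far as that range reaches from the median; both margins are on the correction between the two kinds of energy, neither on the level's own error. This step by the coarser rule: -5.4 kcal/mol, against -4.7 kcal/mol from the calculation, a gap of 0.7 kcal/mol, inside that rule's margin of 2.0 kcal/mol. The class's rule on this step: -23.5 kcal/mol plus 18.8 kcal/mol gives -4.7 kcal/mol, which is the computed value to the tenth; of the two the class's rule lands nearer.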